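Student: When someone asks me for the barrier of this step, which number do I give?

Tutor: Begin with the reaction as drawn: `O[C@@H]1CCC(C)(C)[C@@H]2[C@@]1(C)[C@@H]([CH:2]=[O:7])C(C=O)=CC2.C1OCC[C:9](=[CH:10]1)[N:6]1[C@@H](CCC1)C([OH:3])=O>>C1C([C@@H]2[C@](C)([C@H](O)C1)[C@H](C(=CC2)C=O)[C@@H:2]([OH:7])[C@@H:10]1/[C:9](CCOC1)=[N+:6]1/CCC[C@H]1C([O-:3])=O)(C)C`. In the substrate, C2 is an aldehyde carbon doubly bonded to O7. It stands on a ring carbon whose neighbours are the quaternary carbon with its methyl group and the alkene carbon that bears the second aldehyde group. In the pyranone proline enamine, C10 is the alkene carbon that carries a hydrogen, and it is doubly bonded to C9. C9 bears N6, the nitrogen of the proline ring, and the acid group of that proline holds O3-H3.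

As drawn, the step is an addition of a proline enamine to an aldehyde.

In the product, C2-C10 is a new bond, O7-H3 forms and H3-O3 breaks. C9-C10 falls to a single bond, N6-C9 becomes double, and C2-O7 becomes a single bond. N6 carries a positive formal charge and O3 a negative one.

So how high is the saddle point? And how far does that number move with the kind of energy and with the zero of the count?

A word on the numbers: the measure is gas-phase electronic energy, from the separate molecules, unless noted. The structures and energies were produced by the neural network potential OrbMol v2. In the calculation this step has a 5.6 kcal/mol barrier above the separated molecules, in electronic energy. The path was followed from one initial conformer.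

Now the kind of energy. Treating low modes after Grimme means that each vibration's entropy lies between that of a harmonic oscillator and that of a free rotor, closer to the rotor the softer the vibration, while zero-point energy and enthalpy stay harmonic. With that treatment this step shows a 22.2 kcal/mol barrier above the separate molecules, in free energy (1 atm, 298 K, low modes after Grimme). Free energy instead of electronic energy raises the barrier from the separated molecules by 16.6 kcal/mol.

From where is the barrier counted? The zero can lie at the separate molecules or at the two partners held together. Here this step shows a 16.9 kcal/mol barrier above the complex of both partners, in electronic energy. Counting from the two partners' complex instead of the separated molecules puts 11.3 kcal/mol on the electronic barrier. Beside it stands an 18.3 kcal/mol barrier above the two partners' complex, in free energy.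

The step has a reaction energy that comes to 0.0 kcal/mol from start to end of the path (the zero here is the complex, not the isolated molecules), in electronic energy. The potential was fitted to ωB97M-V/def2-TZVPD. A fit to DFT on related steps lowered the energy of the saddle point by three tenths of a kcal/mol.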